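Three bonds are at stake in `C[C:7](C)(c1ccccc1Cl)[C:9](=[O:6])[N-:5][Br:3]>>C[C:7](C)(c1ccccc1Cl)[N:5]=[C:9]=[O:6].[Br-:3]`: C7-N5 has to form, while C7-C9 and N5-Br3 have to break. As drawn, from left to right, this step is a Hofmann rearrangement of an N-haloamide anion to an isocyanate and a halide ion.

What is attached to these atoms? C7 carries two methyl groups and a chlorophenyl ring, and it is joined to the carbonyl carbon C9, which also holds O6 and N5. N5 is drawn as the anion, and it holds Br3. Now look at the product side: C7 is bonded to N5, C9-N5 rises to a double bond, and Br3 has left as a halide ion. So C7 has to travel from C9 to N5.

That leaves you some open questions. Does Br3 leave while C7 is still bound to C9? Does C7 reach N5 while Br3 is still attached? Does the path stop anywhere on the way? The path has a single stage.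

So go straight to the saddle point. It has a single imaginary frequency of 435i cm-1 and shows C7-N5 at 2.26 Å and C7-C9 at 1.87 Å and N5-Br3 at 2.50 Å at the transition state. Hold those distances beside the start of the step, which has C7-C9 at 1.57 Å at the reactant end of the path and N5-Br3 at 1.96 Å. Where the new bond ends, you find C7-N5 at 1.46 Å at the product end of the path.

How far has each bond come? Charges are IAO charges and bond orders are Wiberg bond orders in the IAO basis, at B3LYP-D3(BJ)/ma-def2-SVP (with p functions on hydrogen). C7-N5 has covered 19% of the way to its product bond order at the transition state. C7-C9 has covered 47% of the way to its product bond order, and N5-Br3 has covered 61% of the way to its product bond order. And C9-N5, drawn single in the reactant and double in the product? There you read a bond order of 1.81 for C9-N5 at the transition state.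

In what sequence do the bonds move? Along the path N5-Br3 changes before C7-N5, and along the path C7-N5 lags behind C7-C9. Where does that leave the saddle point between reactant and product? The transition state is central, and on average the three forming and breaking bonds stand at 42% of their change in bond order at the transition state.

Next, which atom takes up the negative charge as N5-Br3 breaks? Set Br3 with a charge of -0.11 e at the reactant end of the path beside Br3 with a charge of -0.65 e at the transition state. Then do the same for the nitrogen: set N5 with a charge of -0.58 e at the reactant end of the path beside N5 with a charge of -0.38 e at the transition state.

Now you are ready for energies. Here is the convention: unless the sentence names something else, read every energy as free energy (low modes after Grimme, 1 atm) at ωB97M-V/def2-TZVP on geometries from B3LYP-D3(BJ)/ma-def2-SVP (with p functions on hydrogen) in a conductor-like polarizable continuum model of water and every barrier as measured from the minimum at the reactant end of the path; the geometries were optimised in that medium too. How high is the climb? The calculation gives a barrier of 18.9 kcal/mol in free energy (low modes after Grimme, 1 atm) above the minimum at the reactant end of the path at ωB97M-V/def2-TZVP//B3LYP-D3(BJ)/ma-def2-SVP (with p functions on hydrogen) in a conductor-like polarizable continuum model of water. And where does the step end? It closes with a reaction energy that comes to -42.3 kcal/mol in free energy (low modes after Grimme, 1 atm) between the minima at the two ends of the path at ωB97M-V/def2-TZVP//B3LYP-D3(BJ)/ma-def2-SVP (with p functions on hydrogen) in a conductor-like polarizable continuum model of water.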